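Notes to self on one step: `CC/[CH:8]=[N+:6](/C)[CH2-:5].CCO[C:4]#[CH:2]>>CCO[C:4]1=[CH:2][CH2:5][N:6](C)[C@@H:8]1CC`.

On seeing the structures the forecaster thought that an electron-rich dipole was meeting an electron-rich alkyne.

As drawn, from left to right, this step is a 1,3-dipolar cycloaddition of an azomethine ylide to an alkyne.

Partner A is `[CH2-:5]/[N+:6](C)=[CH:8]\CC`, which bears C5, N6 and C8, and partner B is `[CH:2]#[C:4]OCC`, which bears C2 and C4.

Start with what the drawing gives. In partner A, C5 is a methylene end with a formal negative charge, N6 carries a formal positive charge and a methyl group, and C8 is double-bonded to N6 and bears the ethyl group. In partner B, the ethoxy group sits on C4 and C2 is the terminal carbon of the triple bond. Two bonds form, C8-C4 and C5-C2, and the product ring has five atoms: C2, C4, C5, N6 and C8. C8-N6 drops to a single bond. The triple bond between C4 and C2 ends as the ring double bond, with the ethoxy group still on C4. C5 ends as a ring methylene between N6 and C2. N6 ends as a neutral ring nitrogen with its methyl group, and C8 ends as a stereocentre holding the ethyl group and one hydrogen.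

Back to the forecaster's reasoning. The forecaster reasoned that the ethoxy group would pump electron density into the alkyne. It thought that this poor match should raise the barrier relative to an activated alkyne. It judged that the ylide would remain very reactive all the same. From those two pulls the forecaster guessed a figure for the barrier. For the lengths, the forecaster reasoned that the ethoxy oxygen would polarize the triple bond. It mistakenly expected C2 to carry the larger coefficient in the accepting orbital, whereas the ethoxy donor gives C2 the larger HOMO coefficient and makes C4 the electrophilic end. It thought that C5 would be the more nucleophilic end of the ylide. It expected C5-C2 to be the shorter contact at the transition state. It pictured C8-C4 as the longer contact, since that pairing would join the ethyl-bearing carbon to the ethoxy-bearing carbon. The forecaster concluded that both contacts would be long and that the transition state would be early.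

Now the calculation, one question at a time. What follows is electronic energy at ωB97M-V/def2-TZVP on geometries from B3LYP-D3(BJ)/def2-SVP in the gas phase, with each barrier counted from the complex of the two partners, wherever nothing else is named.

How high is the step? The calculation arrives at a barrier of 4.5 kcal/mol at ωB97M-V/def2-TZVP//B3LYP-D3(BJ)/def2-SVP in the gas phase, in electronic energy, above the complex of the two partners. The blind forecast of 14.0 kcal/mol for the barrier in electronic energy above the complex of the two partners at ωB97M-V/def2-TZVP//B3LYP-D3(BJ)/def2-SVP in the gas phase lies 9.5 kcal/mol over the calculated value.

And the whole step? It comes with a -91.6 kcal/mol reaction energy at ωB97M-V/def2-TZVP//B3LYP-D3(BJ)/def2-SVP in the gas phase, in electronic energy, between the minima at the two ends of the path.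

What goes into the climb? The electronic distortion energy of partner B at B3LYP-D3(BJ)/def2-SVP in the gas phase, 6.3 kcal/mol, is larger than that of partner A, 5.1 kcal/mol. Against that cost stands an electronic interaction energy of -12.5 kcal/mol between the two distorted partners at the transition state at B3LYP-D3(BJ)/def2-SVP in the gas phase.

Which pairing of frontier orbitals is the closer one? The gap from the HOMO of partner A to the LUMO of partner B at B3LYP-D3(BJ)/def2-SVP, 5.4 eV, is smaller than the gap from the HOMO of partner B to the LUMO of partner A at B3LYP-D3(BJ)/def2-SVP, 6.6 eV.

Which way does charge go? The bond orders are of Wiberg's kind, in the IAO basis and the charges are IAO charges, at B3LYP-D3(BJ)/def2-SVP. Partner A has given up 0.15 e of charge at the transition state, and partner B has taken up 0.15 e of charge at the transition state.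

Now the two new bonds, taken one at a time. The optimised structure has C8-C4 at 2.40 Å at the transition state, against C8-C4 at 1.51 Å at the product end of the path. The blind forecast of 2.60 Å for C8-C4 at the transition state is 0.20 Å longer than the calculated value.

On the C2 side the calculation has C5-C2 at 2.75 Å, against C5-C2 at 1.50 Å at the product end of the path. The blind forecast of 2.25 Å for C5-C2 at the transition state is 0.50 Å shorter than the calculated value.

How far have the new bonds come in bond order? The structure carries a C8-C4 bond order of 0.18 and a C5-C2 bond order of 0.16. C8-C4 has covered 18% of the way to its product bond order, and C5-C2 has covered 15% of the way to its product bond order. On average the two forming bonds stand at 16% of their change in bond order. C8-C4 and C5-C2 are about equally far along at the transition state, with a synchronicity of 0.90 at the transition state.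

The bonds inside the partners stand at a C8-N6 bond order of 1.33 at the transition state, a C5-N6 bond order of 1.36 and a C4-C2 bond order of 2.56. Along the path the bonds change in one stage.

The blind forecast that the transition state would be early holds: the transition state is early.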